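The one bond to be made in `C[C:4](=[CH2:8])[C:3](c1ccccc1)=[N+:2]=[N-:1]>>C[C:4]1=[C:3](c2ccccc2)[N:2]=[N:1][CH2:8]1` is C8-N1. As drawn, from left to right, this step is a 1,5-electrocyclisation of a vinyldiazo compound to a 3H-pyrazole. The reactant is an open chain that runs C8, C4, C3, N2, N1, with the methylene carbon C8 at one end and the terminal nitrogen N1 at the other. C4 carries a methyl group and is doubly bonded to C8. C3 carries a phenyl group, is singly bonded to C4 and is doubly bonded to N2 of the diazo group. The formal charges of that group are positive on N2 and negative on N1. As the two chain ends join in the new bond C8-N1, C8-C4 drops to a single bond and C4-C3 rises to a double bond. The drawing shows no bond that breaks. The product holds a new five-membered ring and bears no formal charges. C8 is now a ring methylene group bonded to C4 and N1, and N2 has a single bond to C3. Electronic energies in the gas phase, barriers from the reactant at its lowest located minimum; both levels on geometries from B3LYP-D3(BJ)/def2-SVP. At B3LYP-D3(BJ)/def2-SVP this step's barrier is 23.9 kcal/mol, at B3LYP-D3(BJ)/def2-TZVP 24.1 kcal/mol: a move by +0.2 kcal/mol. Over 65 steps of the class, computed alike, that change has a median of +0.1 kcal/mol; its middle eight tenths run from -0.6 kcal/mol to +0.3 kcal/mol: this step lies inside that span. A small median move, +0.1 kcal/mol: the allowance is what to mind; for a next step computed alike expect the barrier at B3LYP-D3(BJ)/def2-TZVP within 0.7 kcal/mol of its barrier at B3LYP-D3(BJ)/def2-SVP plus the class's median: of the steps counted, eight of ten or more bear that out. With nothing added this step's barriers at B3LYP-D3(BJ)/def2-SVP and at B3LYP-D3(BJ)/def2-TZVP lie 0.2 kcal/mol apart; once the median is added the distance is 0.1 kcal/mol (the sum: 24.0 kcal/mol): within the allowance. This step is one of the 65 steps counted.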